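What could the forecaster see? It could see the structures, the bonds that change, the level and the medium; it could see no number of the calculation. This is what lay before it: `O=C1CC[C@H](n2cc(-c3cscc3[S@:9]([CH2:1][CH:6]=[CH2:4])=[O:5])nn2)C(=O)N1>>c1(-c2cn([C@H]3CCC(NC3=O)=O)nn2)c([S:9][O:5][CH2:4][CH:6]=[CH2:1])csc1`. The drawing shows a [2,3]-sigmatropic shift of an allyl sulfoxide.

Look at the left side with me. S9 carries O5, the thiophene ring and the allyl group, which is bonded through C1, and C6 joins C1 to the alkene carbon C4. The thiophene ring bears a triazole on the neighbouring carbon, and that triazole bears a six-membered imide ring. Now the right side: O5 is bonded to both S9 and C4, and the double bond lies between C6 and C1. So C4-O5 forms and C1-S9 breaks. S9-O5 and C4-C6 each drop to a single bond, while C6-C1 becomes a double bond.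

What would you make of this with no numbers at hand? The forecaster reasoned that the sulfur-oxygen bond is strongly polarized, and that this would make O5 a good internal nucleophile. The forecaster judged the allylic sulfur-carbon bond to be weak. It thought both features should ease the barrier. The forecaster expected charge separation to stop short of a true ion pair. The forecaster thought that conjugation with the thiophene ring should help the sulfur only a little. The imide ring was thought to be too remote to matter.

And the two bonds at the saddle point? The forecaster reasoned that sulfur bonds are long, and that the cleavage of C1-S9 should be far along. It expected C4-O5 to be long but clearly engaged. The forecaster concluded with one figure for the barrier and one length for each of these bonds.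

Now you can open the calculation. Both energies and geometries rest on OrbMol v2 (a neural network potential). The zero is the starting minimum, in gas-phase electronic energy, where nothing else is named.

How high is the barrier, then? The computation gives a barrier that comes to 24.8 kcal/mol. The blind guess of 22.0 kcal/mol for the barrier turned out 2.8 kcal/mol too low. A single initial conformer stands behind the barrier.

Now to the geometry. Wiberg bond orders stem from GFN2-xTB. For the breaking bond the computation returns a C1-S9 separation of 1.84 Å in the path's first minimum, then C1-S9 measuring 2.41 Å in the transition state. The forecast of 2.35 Å for C1-S9 turned out 0.06 Å too short. The number to set beside that length is a C1-S9 bond order of 0.34.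

Turn to the bonds around O5 and C6, and you meet an S9-O5 bond order of 1.56, a C6-C1 bond order of 1.53 and a C4-C6 bond order of 1.40. That leaves the forming bond, with a C4-O5 bond order of 0.40. Its lengths are C4-O5 measuring 1.44 Å at the path's end and C4-O5 measuring 1.94 Å in the transition state. The guess of 2.10 Å for C4-O5 came out 0.16 Å too long. The potential approximates ωB97M-V/def2-TZVPD. A shift fitted to DFT on related steps lowered the energy of the saddle point by three tenths of a kcal/mol.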